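`CC(C)[C@H:1]([CH:6]=[CH2:8])[N+:3](C)(C)[O-:4]>>CC(C)/[CH:1]=[CH:6]/[CH2:8][O:4][N:3](C)C` and `CCC[C@@H:1]([CH:6]=[CH2:8])[N+:3](C)(C)[O-:4]>>CCC/[CH:1]=[CH:6]/[CH2:8][O:4][N:3](C)C`

One class holds both reactions shown: taken from left to right as drawn, either one is a [2,3]-Meisenheimer rearrangement of an allylic amine oxide.

In the isopropyl member and the propyl member alike, the labels C1, C6, C8, N3 and O4 mark the same five atoms. On the left-hand side of each reaction stands an amine oxide: N3 bears a formal positive charge and is bonded to two methyl groups, to C1 and to O4, and O4 bears a formal negative charge. C1 is a stereocentre, and the vinyl group on it consists of C6 and the terminal methylene C8. On the right-hand side of each stands an uncharged molecule in which O4 links C8 to N3. The right-hand side has the new bond C8-O4, and the bond C1-N3 is lost. C6-C1 rises to a double bond, drawn trans, and C8-C6 drops to a single bond. The formal charges on N3 and O4 are gone. The one group that is changed is the alkyl group on C1: isopropyl in the isopropyl member, propyl in the propyl member. On both sides this group sits directly on C1, itself one of the atoms whose bonds change.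

The four numbers rest on the structures optimised at B3LYP-D3(BJ)/def2-SVP; the four reaction energies are electronic energies, computed for the gas phase; lower means further towards the negative; at 1.0 kcal/mol or less apart, two reaction energies are too close to call; either member's reaction energy is a difference between the reactant and the product, each at its lowest located minimum: right-hand side less left-hand side.

For the reaction energy at B3LYP-D3(BJ)/def2-SVP the calculation returns -17.4 kcal/mol for the isopropyl member and -16.5 kcal/mol for the propyl member; the two differ by 0.9 kcal/mol: too close to call.

At ωB97M-V/def2-TZVP the reaction energy of the isopropyl member is -14.5 kcal/mol and that of the propyl member -12.9 kcal/mol; the two differ by 1.6 kcal/mol, with the isopropyl member the lower.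

Subtracting the isopropyl member's reaction energy from the propyl member's gives the energy of a formal exchange: the propyl member's reaction forwards, the isopropyl member's backwards.

Between B3LYP-D3(BJ)/def2-SVP and ωB97M-V/def2-TZVP the shifts in reaction energy are +2.9 kcal/mol for the isopropyl member, +3.6 kcal/mol for the propyl member; the difference reads +0.9 kcal/mol at B3LYP-D3(BJ)/def2-SVP and +1.6 kcal/mol at ωB97M-V/def2-TZVP and so changes by 0.7 kcal/mol.

The count for this class covers 128 pairs built from 81 reactions: this change of level shifts a reaction energy by 2.7 kcal/mol and the difference within a pair by 0.7 kcal/mol, median sizes; in eight pairs out of ten the difference changes by at most 1.2 kcal/mol; a lower member is named at B3LYP-D3(BJ)/def2-SVP in 81 pairs; at ωB97M-V/def2-TZVP that member stays lower in 63, gives way in none, and the call is too close in 18; this pair is one of the pairs counted for the class.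

For a pair of the class that was not counted, the difference at ωB97M-V/def2-TZVP can be put equal to the one at B3LYP-D3(BJ)/def2-SVP, a rule that is off by 1.2 kcal/mol or less eight times out of ten; in 63 of the 81 ranked pairs the lower member stays the same; one reaction energy alone shifts by 2.7 kcal/mol in the median, at least double the 0.7 kcal/mol of a difference; the accuracy of either level is not what these counts test.

Held against that rule, this pair's difference changes by 0.7 kcal/mol, within the rule's 1.2 kcal/mol; the call is too close at B3LYP-D3(BJ)/def2-SVP; at ωB97M-V/def2-TZVP the lower reaction energy belongs to the isopropyl member.

How often such an estimate holds was counted on some computed cases of the class; for further cases it may hold less often.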